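Student: In this step, what does each molecule bring, which bonds are made, and what does the step come to?

Tutor: Let us take it from the drawing, atom by atom: `Clc1ccc([C:2]([CH:3]=[C:6]=[O:8])=[O:5])cc1.C[C:10]#[CH:1]>>C[c:10]1[o:5][c:2](-c2ccc(Cl)cc2)[cH:3][c:6](=[O:8])[cH:1]1`.

The step drawn here, read from left to right, is a [4+2] cycloaddition of an alpha-oxoketene with an alkyne to a 4H-pyran-4-one.

Start with the groups at the reacting atoms. In `Clc1ccc([C:2]([CH:3]=[C:6]=[O:8])=[O:5])cc1`, O5 is the oxygen of a ketone carbonyl, and its carbon, C2, bears the para-chlorophenyl group. Next to C2 stands C3, which has one hydrogen and is double-bonded to C6, the ketene carbon that carries O8. The four atoms O5, C2, C3 and C6 form the chain that reacts. The other partner, `C[C:10]#[CH:1]`, is propyne: its triple bond joins C10, which bears the methyl group, to C1, which bears a hydrogen.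

The product, `C[c:10]1[cH:1][c:6](=[O:8])[cH:3][c:2](-c2ccc(Cl)cc2)[o:5]1`, is a single molecule with a six-membered ring that holds one oxygen. Two bonds are new. O5-C10 puts the methyl-bearing carbon on the carbonyl oxygen, and C6-C1 ties the hydrogen-bearing alkyne carbon to the ketene carbon. No pair of atoms loses its bond outright; the drawing shifts bond orders along the chain instead. O5-C2 drops to a single bond, C2-C3 rises to a double bond, and C3-C6 drops to a single bond. The triple bond C10-C1 becomes a double bond.

In this class two molecules become one; for both reaction energies the reactant side's energy is taken off the product side's: a difference between the separate, relaxed molecules of the two sides; everything here is at B3LYP-D3(BJ)/def2-SVP in the gas phase, the geometries and harmonic frequencies too; free energies are for ideal gases at 298.15 K, each species at 1 atm. The electronic reaction energy of this step, -63.5 kcal/mol, becomes -45.2 kcal/mol in free energy: the correction amounts to +18.3 kcal/mol. The entropy term alone comes to +14.3 kcal/mol: the product is one molecule where two moved and turned freely, and that motion is now vibration; the rest of the correction, +4.0 kcal/mol, is zero-point energy and thermal enthalpy. Taking every class together, over 22,021 computed steps in which two molecules become one, none larger than 28 non-hydrogen atoms, the median correction is +18.1 kcal/mol, four in five from +16.1 kcal/mol to +19.7 kcal/mol; without a class to go by, the estimate is the electronic reaction energy plus 18.1 kcal/mol, give or take 2.0 kcal/mol. That count is mostly of cycloadditions, though, and a whole class of any kind can lie outside its margin, often at about 15 kcal/mol. In this class by itself 277 steps are counted: a median correction of +18.8 kcal/mol, with four in five from +17.5 kcal/mol to +20.1 kcal/mol; the step told here stands inside that range. On a further step of the class the estimate of the reaction energy in free energy is its electronic reaction energy plus 18.8 kcal/mol, give or take 1.3 kcal/mol, that range's farthest reach from its median; both margins are on the correction between the two kinds of energy, neither on the level's own error. For this step the coarser estimate is -45.4 kcal/mol, the computed value -45.2 kcal/mol: 0.2 kcal/mol away, inside the coarser rule's margin of 2.0 kcal/mol. The class's rule on this step: -63.5 kcal/mol plus 18.8 kcal/mol gives -44.7 kcal/mol, 0.5 kcal/mol from the computed -45.2 kcal/mol, inside the class's margin of 1.3 kcal/mol; on this step the rule by the count of molecules is the closer of the two.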